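Look at two reactions with me today, each starting from a single molecule. The first reaction is `C1[C@@H:9]2[O:2][CH2:7][C:8](=[O:4])[C@H:10]12>>[O:2]=[CH2:7].C1[CH:9]=[CH:10]1.[O+:4]#[C-:8]`, and the second reaction is `N[O:12][CH2:14][C@H:6](N)[N:1](N)O>>N[O:12][C@H:6](N)[CH2:14][N:1](N)O`. They share no molecule, and you will see that the drawings differ in many ways.

Take the first reaction. What goes in? One bicyclic ketone, `C1[C@@H:9]2[O:2][CH2:7][C:8](=[O:4])[C@H:10]12`. Trace its five-membered ring: C8, C7, O2, C9 and C10. C8 is the carbonyl carbon and carries O4 outside the ring. C7 is a methylene group between the carbonyl carbon and the ether oxygen O2. C9 and C10 are the two carbons at which a three-membered ring is fused on, closed by one unlabelled methylene group. Which bonds change? Three bonds break: C8-C10 breaks, O2-C9 breaks and C8-C7 breaks. No bond forms. What happens within the fragments? C9-C10 rises to a double bond, and C7-O2 rises to a double bond. O4-C8 is drawn double in the ketone and triple in the product. C8 leaves with O4 in the shape of carbon monoxide, `[O+:4]#[C-:8]`. C7 and O2 leave in the shape of formaldehyde, `[O:2]=[CH2:7]`. C9 and C10 stay in the three-membered ring, which is now cyclopropene, `C1[CH:9]=[CH:10]1`. The five-membered ring is gone. At the transition state five of the six labelled atoms form a ring, and one bond that changes lies outside it. That bond is O4-C8.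

How high is the barrier, and in which kind of energy? You need the convention ahead of any number. Each barrier is counted from the minimum at the reactant end of the path; all stand at ωB97M-V/def2-TZVP on geometries from B3LYP-D3(BJ)/def2-SVP in the gas phase. Zero-point and thermal terms come from the frequencies at B3LYP-D3(BJ)/def2-SVP, at 298.15 K. For the first reaction, in kcal/mol: 83.2 in electronic energy, 77.4 with zero-point energy, 78.8 as an enthalpy, 75.7 as a free energy (harmonic, 1 atm), 75.9 as a free energy (low modes after Grimme, 1 M).

Now the second reaction. What goes in? An open chain, `N[O:12][CH2:14][C@H:6](N)[N:1](N)O`, with single bonds throughout. At its centre are two neighbouring carbons, the methylene C14 and the stereocentre C6. C14 holds O12, and O12 carries an amino group. C6 holds an amino group of its own and N1, and N1 carries another amino group and a hydroxyl group. Which bonds change? Two break and two form. C14-O12 breaks and C6-N1 breaks; C14-N1 forms and C6-O12 forms. The carbon-carbon bond between the two central carbons stays. The reacting atoms form a ring of four atoms at the transition state: C14, O12, C6 and N1. What comes out is `N[O:12][C@H:6](N)[CH2:14][N:1](N)O`, an isomer of the starting chain. It has the same groups, with O12 now on the stereocentre and N1 on the methylene carbon. From electronic energy to free energy, the second reaction's barrier in kcal/mol reads 82.9, 78.8 (zero-point energy added), 79.2 (enthalpy), 78.2 (free energy, harmonic, 1 atm), 78.3 (free energy, low modes after Grimme, 1 M).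

Now put the two drawings next to each other. Where are they alike? Each begins with one molecule, each changes bonds between carbon and a heteroatom, and each has a ring of atoms at the transition state. Where do they part? The first reaction starts from two fused rings built of carbon, hydrogen and oxygen; the second reaction starts from a chain with four nitrogen atoms and two oxygen atoms. The first reaction breaks three bonds and forms none, and its products carry multiple bonds that are new; the second reaction breaks two and forms two, and all its bonds stay single. On the count of molecules and on hydrogen, the first reaction's one reactant molecule ends as three molecules, the second reaction's stays one; in neither is a hydrogen among the atoms whose bonds form or break. Keep in mind that this is one of many differences between the drawings.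

What does zero-point energy do to each barrier? In the calculation, zero-point energy shifts the first reaction's barrier by -5.8 kcal/mol and the second reaction's by -4.1 kcal/mol; 1.7 kcal/mol lies between the two steps, and the lower one is the first reaction's. And the step from enthalpy to free energy? Here going from enthalpy to free energy (harmonic, 1 atm) moves the second reaction's barrier by -1.0 kcal/mol and the first reaction's by -3.1 kcal/mol: the second reaction's step is the higher by 2.1 kcal/mol. How do these zero-point steps sit among other computed reactions of the same sort? For the fragmentation, -5.8 kcal/mol is the first reaction's zero-point step; the 1,588 computed reactions in which one molecule ends as more have a median of -4.2 kcal/mol, with the first tenth at -6.1 kcal/mol and the last at -2.3 kcal/mol: it lies between the two tenths. For the exchange, -4.1 kcal/mol is the second reaction's zero-point step; the 5,363 computed reactions in which one molecule stays one have a median of -2.2 kcal/mol, with the first tenth at -3.9 kcal/mol and the last at -0.9 kcal/mol: it lies below the first. One thing remains to be settled: the standard state. From 1 atm to 1 M neither free-energy barrier moves: in each reaction one species becomes one saddle point. Which barrier stands where at either end of the five kinds of energy? By the computed numbers, in electronic energy the two barriers lie within 1.0 kcal/mol of each other; in free energy (low modes after Grimme, 1 M) the second reaction's is the higher by 2.4 kcal/mol. And how often does a pair of this kind behave like this one in its zero-point steps? Across such pairs, the zero-point step is the lower for the reaction whose molecule ends as more, as in 66 of 100 pairs of this kind.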